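How high does the barrier of the step `O=[C:3]=[CH:7]C(F)(F)F.CC(C)[C:1](C)=[C:6]=O>>CC(C)[C@:1]1(C)[C:3](=O)[C@@H:7](C(F)(F)F)[C:6]1=O` come out at four levels of theory, and what reaction energy does each of them give?

Two bonds have to be made, C7-C6 and C3-C1, and no atom loses a partner. C7-C3 drops to a single bond, and C1-C6 drops to a single bond. C7 carries the trifluoromethyl group and a hydrogen, C1 carries a methyl group and an isopropyl group, and C3 and C6 each keep their oxygen as a carbonyl group. Each new bond joins the carbonyl carbon of one molecule to the substituted end of the other molecule. The atoms C1, C3, C7 and C6 then make up a four-membered ring in the product. The step drawn here, read from left to right, is a [2+2] cycloaddition of two ketenes to a cyclobutane-1,3-dione.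

Two matters stay open. How high is the saddle point above the separated molecules, and how far does that figure depend on the level chosen? The saddle point and the minima on both sides were optimised at B3LYP-D3(BJ)/def2-SVP in gas phase, and that is the geometry's own level; each other level is a single point on those structures. What follows is electronic energy at B3LYP-D3(BJ)/def2-SVP in the gas phase wherever nothing else is named, with each barrier counted from the separated molecules.

For the step as drawn the calculation finds a 23.5 kcal/mol barrier in electronic energy above the separated molecules at B3LYP-D3(BJ)/def2-SVP in the gas phase. The balance between the two sides is a -30.7 kcal/mol reaction energy in electronic energy between the separate, relaxed molecules of the two sides at B3LYP-D3(BJ)/def2-SVP in the gas phase.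

The next level keeps the method of the geometry's own level and takes another basis set. What does this single point give for both quantities? For the saddle point it has a 22.7 kcal/mol barrier in electronic energy above the separated molecules at B3LYP-D3(BJ)/6-31G(d)//B3LYP-D3(BJ)/def2-SVP in the gas phase. For the two sides it has a -31.7 kcal/mol reaction energy in electronic energy between the separate, relaxed molecules of the two sides at B3LYP-D3(BJ)/6-31G(d)//B3LYP-D3(BJ)/def2-SVP in the gas phase. Set against B3LYP-D3(BJ)/def2-SVP, B3LYP-D3(BJ)/6-31G(d)//B3LYP-D3(BJ)/def2-SVP moves the barrier, counted from the separated molecules, by 0.8 kcal/mol, which counts as about the same, both in electronic energy in the gas phase.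

Two levels remain, one method with two basis sets. The first of them shares its basis set with the single point just described. What does it give for the saddle point and for the two sides? The saddle point comes out with a 26.6 kcal/mol barrier in electronic energy above the separated molecules at M06-2X/6-31G(d)//B3LYP-D3(BJ)/def2-SVP in the gas phase. The two sides come out with a -33.8 kcal/mol reaction energy in electronic energy between the separate, relaxed molecules of the two sides at M06-2X/6-31G(d)//B3LYP-D3(BJ)/def2-SVP in the gas phase. Set against B3LYP-D3(BJ)/def2-SVP, M06-2X/6-31G(d)//B3LYP-D3(BJ)/def2-SVP raises the barrier, counted from the separated molecules, by 3.1 kcal/mol, both in electronic energy in the gas phase.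

The last level is the same method with a basis set of its own. Here the saddle point has a 29.5 kcal/mol barrier in electronic energy above the separated molecules at M06-2X/6-311+G(d,p)//B3LYP-D3(BJ)/def2-SVP in the gas phase. Between the two sides stands a -28.1 kcal/mol reaction energy in electronic energy between the separate, relaxed molecules of the two sides at M06-2X/6-311+G(d,p)//B3LYP-D3(BJ)/def2-SVP in the gas phase. Set against B3LYP-D3(BJ)/def2-SVP, M06-2X/6-311+G(d,p)//B3LYP-D3(BJ)/def2-SVP raises the barrier, counted from the separated molecules, by 6.0 kcal/mol, both in electronic energy in the gas phase.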